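Which bonds change in this step, and what stands on each side of the arrow?

Read the groups off the drawing: `CC(C)O[C:1]1=[CH:3][C:4](=[O:10])[C:9](=[O:7])[O:6]1>>CC(C)O[C:1]([CH:3]=[C:4]=[O:10])=[O:6].[C-:9]#[O+:7]` carries an isopropoxy group on C1, a single hydrogen on C3, a carbonyl oxygen O10 on C4 and a carbonyl oxygen O7 on C9. The step drawn here, read from left to right, is a loss of carbon monoxide from a furan-2,3-dione to an alpha-oxoketene.

The reactant, `CC(C)O[C:1]1=[CH:3][C:4](=[O:10])[C:9](=[O:7])[O:6]1`, is a five-membered ring holding one oxygen. Inside it, O6 links C1 to C9, C9 is bonded to C4, and C1 and C3 share the ring's carbon-carbon double bond. Two molecules stand on the product side. One is the open-chain alpha-oxoketene `CC(C)O[C:1](=[O:6])[CH:3]=[C:4]=[O:10]`, an isopropyl ester whose ester carbon is C1. The other is carbon monoxide, `[C-:9]#[O+:7]`, made of C9 and O7, with a formal negative charge on C9 and a formal positive charge on O7.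

Two bonds break: O6-C9 and C9-C4. No pair of atoms that stood apart in the reactant becomes bonded. O6-C1 rises to a double bond, and O6 becomes the carbonyl oxygen of the ester. C3-C1 drops to a single bond. C4-C3 rises to a double bond, which gives C4 two double bonds, one to C3 and one to O10. C9-O7 is drawn double in the ring and triple in carbon monoxide.

The energies are electronic, in the gas phase; one set of geometries, optimised at B3LYP-D3(BJ)/def2-SVP, serves both levels; reaction energies are differences between the separate, relaxed molecules of the two sides. At B3LYP-D3(BJ)/def2-SVP this step's reaction energy is 9.7 kcal/mol; at ωB97M-V/def2-TZVP it is 2.4 kcal/mol; that is a shift of -7.3 kcal/mol. For this class (350 counted steps), the median shift is -8.0 kcal/mol and eight of ten fall between -8.7 kcal/mol and -6.3 kcal/mol; among those counted, this step lies inside that span. For a further step of this class, its reaction energy at B3LYP-D3(BJ)/def2-SVP less 8.0 kcal/mol stands for the one at ωB97M-V/def2-TZVP, usually to within 1.7 kcal/mol, as far as that span reaches from the median; the margin is on the shift between the two levels alone, not on how accurate either level is. For this step the rule yields 9.7 kcal/mol less 8.0 kcal/mol, that is 1.7 kcal/mol; the value computed at ωB97M-V/def2-TZVP is 2.4 kcal/mol; the difference, 0.7 kcal/mol, is inside the margin.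

How often such an estimate holds was counted on some computed cases of the class; for further cases it may hold less often.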